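`C1CC1[C:6]#[N+:8][O-:5].C[C:1](C)=[N:4]C(F)(F)F`

Student: When these two molecules join, where on the path does the transition state lie, and how high is the barrier?

Tutor: Begin with the ring of atoms in which the bonds change. It has five members: C6, N8, O5, C1 and N4. Going round it, C6 is bonded to N8 and N8 to O5 in one molecule, C1 is bonded to N4 in the other, and two gaps separate the molecules, O5 to C1 and N4 to C6.

Here is the step as drawn: `C1CC1[C:6]#[N+:8][O-:5].C[C:1](C)=[N:4]C(F)(F)F>>C[C:1]1(C)[O:5][N:8]=[C:6](C2CC2)[N:4]1C(F)(F)F`.

The step drawn here, read from left to right, is a 1,3-dipolar cycloaddition of a nitrile oxide to an imine.

Take the left side one molecule at a time. In `[O-:5][N+:8]#[C:6]C1CC1`, C6 carries the cyclopropyl ring and is joined by a triple bond to N8, which has a formal positive charge; N8 carries O5, which has a formal negative charge. In `C[C:1](C)=[N:4]C(F)(F)F`, C1 carries two methyl groups and is joined by a double bond to N4, and N4 carries the trifluoromethyl group.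

Now read across the arrow. Two bonds form: C6-N4 and O5-C1. N4-C1 drops to a single bond, and C6-N8, triple on the left, is drawn double on the right. In `C[C:1]1(C)[O:5][N:8]=[C:6](C2CC2)[N:4]1C(F)(F)F` the five atoms make a closed ring, with O5 bonded to N8 and the two methyl groups on C1.

Your two questions stay open, and we answer them by walking the path from the reactant end.

A word on the numbers: what follows is electronic energy at B3LYP-D3(BJ)/def2-SVP in the gas phase, with each barrier counted from the complex of the two partners, wherever nothing else is named. By bond order is meant the Wiberg bond order in the IAO basis. The path runs in one stage.

Keep your eye on C6-N4 and O5-C1: once 3% of the stretch of the path in which the bonds change lies behind, the electronic energy at B3LYP-D3(BJ)/def2-SVP in the gas phase has come to 8.3 kcal/mol above the complex of the two partners; C6-N4 measures 2.50 Å (bond order 0.05), O5-C1 measures 2.47 Å (0.07).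

Where does the transition state lie? 37% of the stretch of the path in which the bonds change lies before the transition state.

How far have the forming bonds come by then? Early or late is judged here by the bond orders: on average the two forming bonds have come 28% of their way at the transition state (early under 40%, late over 60%), which makes it early; the place on the way, in per cent of the stretch, is a second measure.

Look again at C6-N4 and O5-C1: once 37% of the stretch of the path in which the bonds change lies behind, the electronic energy at B3LYP-D3(BJ)/def2-SVP in the gas phase has come to 15.2 kcal/mol above the complex of the two partners; C6-N4 measures 2.12 Å (bond order 0.29), O5-C1 measures 2.13 Å (0.27).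

From the point at 37% of that stretch the energy has 45.7 kcal/mol yet to fall to the minimum at the product end of the path. In the calculation the step has a -30.5 kcal/mol reaction energy between the minima at the two ends of the path, in electronic energy at B3LYP-D3(BJ)/def2-SVP in the gas phase.

How high is the barrier you asked about? The calculation gives a 15.2 kcal/mol barrier above the complex of the two partners, in electronic energy at B3LYP-D3(BJ)/def2-SVP in the gas phase. Beside it stands a 16.6 kcal/mol barrier above the complex of the two partners, in electronic energy at ωB97M-V/def2-TZVP//B3LYP-D3(BJ)/def2-SVP in the gas phase.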